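In `[CH:3]#[N+:9][CH2-:1].COC[CH:2]=[CH2:6]>>COC[C@H:2]1[CH:3]=[N:9][CH2:1][CH2:6]1` two bonds have to form, C3-C2 and C1-C6. Nothing has to break outright: every pair of atoms joined in the reactants is still joined in the product, and what is given up is multiple-bond character.

Take the partners in turn. In `[CH:3]#[N+:9][CH2-:1]`, a nitrile ylide, three heavy atoms stand in a row: C3 carries one hydrogen and is triply bonded to N9, and N9 is singly bonded to C1, a methylene end. As drawn, N9 bears the formal positive charge and C1 the formal negative one. The other partner, `[CH2:6]=[CH:2]COC`, brings a terminal alkene: C6 is its methylene end, and C2 is the inner alkene carbon, which bears the methoxymethyl group. The oxygen and the methyl group of that chain carry no labels, and their bonds stay as drawn.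

Each new bond links an end of one partner to an end of the other. C1 joins the methylene end C6, and C3 joins the substituted carbon C2, so a ring closes. In `COC[C@H:2]1[CH:3]=[N:9][CH2:1][CH2:6]1` that ring has five atoms, three from the ylide and two from the alkene; reading round it, they are C2, C3, N9, C1 and C6. C2-C6 drops to a single bond. C3 and N9 are now joined by a double bond, and the product bears no formal charges. No hydrogen moves: C3 and C2 keep one each, and C1 and C6 keep two each. The methoxymethyl group stands on C2, the ring carbon next to C3, and C2 is a stereocentre as drawn.

What remains to be asked is how high the saddle point between the two partners and `COC[C@H]1C=NCC1` lies.

Each number in a solvent rests on single points at the gas-phase geometries, in electronic energy at B3LYP-D3(BJ)/def2-SVP, and is set against the gas phase; the barrier is counted from the complex of the two partners; up to 0.5 kcal/mol counts as about the same. The calculation finds a barrier of 7.7 kcal/mol in the gas phase for this step. The conductor-like model raises the barrier by 1.1 kcal/mol in acetonitrile and raises it by 0.5 kcal/mol in toluene: the second counts as about the same as in the gas phase. SMD raises the barrier by 0.9 kcal/mol in acetonitrile and raises it by 0.1 kcal/mol in toluene: the second counts as about the same as in the gas phase. The conductor-like model and SMD lie within 0.5 kcal/mol of each other in the barrier, for each solvent. By charge is meant the IAO charge. The labelled atoms are C3, N9 and C1 of the ylide and C2 and C6 of the alkene as drawn; at these atoms C3-C2 and C1-C6 form, and C2-C6 drops to a single bond. At the transition state the labelled atoms bear about as much charge, signs aside, as at the reactant end of the path. Of every 100 steps computed alike whose labelled atoms bear about as much charge, signs aside, at the transition state, acetonitrile in the conductor-like model lowers the barrier in 54, leaves it about the same in 33 and raises it in 13: this step is one of the 13 with the higher barrier; in SMD acetonitrile raises this step's barrier.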